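Let us begin with what the two paths share. You have the same two molecules in both, and you should read each one closely. Here is the ring partner, `O=C1CC[N+:1](=[CH2:4])[N-:7]1`. Its ring holds N1 and N7 side by side, with a formal positive charge on N1 and a formal negative charge on N7, and the methylene end, C4, is doubly bound to N1. Here is the alkyne, `C[C:6]#[C:8]c1ccccn1`. Its triple bond runs between C6, which carries the methyl group, and C8, which carries the pyridine ring.

What must happen in either case? C4 and N7 are the two ends that N1 holds between them, and each of them has to bond to one alkyne carbon. A new ring then closes across the triple bond. On both paths C4-N1 drops to a single bond, and the triple bond between C6 and C8 ends up as a double bond.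

So where is the fork? It lies in which alkyne carbon goes to which end. Path 2 is written `O=C1CC[N+:1](=[CH2:4])[N-:7]1.C[C:6]#[C:8]c1ccccn1>>C[C:6]1=[C:8](c2ccccn2)[CH2:4][N:1]2CCC(=O)[N:7]21`: C4-C8 forms and N7-C6 forms, and you arrive at `CC1=C(c2ccccn2)CN2CCC(=O)N12`. Path 1 is written `O=C1CC[N+:1](=[CH2:4])[N-:7]1.C[C:6]#[C:8]c1ccccn1>>C[C:6]1=[C:8](c2ccccn2)[N:7]2C(=O)CC[N:1]2[CH2:4]1`: C4-C6 forms and N7-C8 forms, and you arrive at `C[C:6]1=[C:8](c2ccccn2)[N:7]2C(=O)CC[N:1]2[CH2:4]1`. Compare the two products. In the first, the carbon bearing the pyridine ring is bound to C4. In the second, that same carbon is bound to N7.

That leaves you with three open questions. What do the two transition states look like? How high does each one stand? And what sets them apart?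

One convention is needed for the structures: the charges are IAO charges and the bond orders are of Wiberg's kind, in the IAO basis, at B3LYP-D3(BJ)/def2-SVP. Now take path 2, where the pyridine-bearing carbon meets the methylene end. The optimised saddle point has lengths of 2.15 Å for C4-C8 and 2.37 Å for N7-C6 at the transition state of path 2. Turn the alkyne round and you have path 1, whose saddle point has lengths of 2.07 Å for C4-C6 and 2.50 Å for N7-C8 at the transition state of path 1.

How high do these structures stand? For the energies, the setting, unless another is named: electronic energy, ωB97M-V/def2-TZVP//B3LYP-D3(BJ)/def2-SVP, the gas phase, with a barrier measured from the separated molecules. Now you can set the two barriers side by side. From path 2 to path 1 the barrier in electronic energy above the separated molecules at ωB97M-V/def2-TZVP//B3LYP-D3(BJ)/def2-SVP in the gas phase goes up by 3.2 kcal/mol, from 6.5 kcal/mol to 9.7 kcal/mol. And the verdict on this pair? Path 2 is favoured over path 1, of the paths computed.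

What sets the two transition states apart? Start with the position along the path: the transition state is early in both paths. Next, look inside path 1. Which of its new bonds has come further? At the transition state of path 1, C4-C6 is further along than N7-C8. What about the negative end of the ring partner? For that atom, the charge on N7 at the transition state of path 2, -0.31 e, and that at the transition state of path 1, -0.30 e, are about the same.

Then go to the carbons that are meeting. Path 2 shows -0.15 e on C4 at the transition state of path 2, -0.13 e on C8 and 0.03 e on C6. Path 1 shows -0.17 e on C4 at the transition state of path 1, -0.06 e on C6 and -0.02 e on C8.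

What about the two products you compared earlier? Here, the reaction energy in electronic energy between the separate, relaxed molecules of the two sides at ωB97M-V/def2-TZVP//B3LYP-D3(BJ)/def2-SVP in the gas phase on path 2, -61.8 kcal/mol, is lower than that on path 1, -58.3 kcal/mol. Finally, you can look at the barriers from the structure optimisation itself. The barrier in electronic energy above the separated molecules at B3LYP-D3(BJ)/def2-SVP in the gas phase on path 1, 4.1 kcal/mol, is higher than that on path 2, 1.2 kcal/mol.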